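What does it cost to make the one new bond in this step, and where does the step finish? Here is the step as drawn: `C(c1c(nc(C)c2[C:6](N(Cc3ccccc3)C=Nc21)=[CH2:1])OC)#N.C[CH:9]C>>c1(ccccc1)CN1C=Nc2c(C#N)c(nc(c2[C:6]1[CH2:1][CH:9](C)C)C)OC`. Read the left side. What do you see in the substrate? A carbon-carbon double bond, C1-C6, with C1 a methylene end carrying two hydrogens. C6 is a ring atom, bonded to the nitrogen that bears the benzyl group and to a carbon of the pyridine ring, which also carries methoxy, methyl and cyano groups. What about the partner? In the isopropyl radical, C9 is the radical carbon, with two methyl groups on it. Now the right side. Which bonds change? C1-C9 forms, and C1-C6 becomes a single bond; nothing is drawn as broken. The radical carbon of the product is C6, bonded to that nitrogen and that ring. You can now give the step its class. The change drawn is an addition of a carbon radical to the methylene carbon of a vinyl arene.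

How far apart are C1 and C9 in the transition structure? The calculation returns C1-C9 at 2.36 Å in the transition structure, beside C1-C9 of length 1.56 Å at the end of the path. And the bond between C1 and C6? Set side by side, the pictures show C1-C6 of length 1.34 Å in the path's first minimum, C1-C6 at 1.36 Å at the transition state and C1-C6 at 1.50 Å at the product end of the path.

Now to the energies, where counting starts at the separated molecules, in gas-phase electronic energy. Both geometries and energies were obtained with a neural network potential, OrbMol v2. So what does the new bond cost? This step has a 2.6 kcal/mol barrier. And where does it finish? It finishes with a reaction energy of -32.9 kcal/mol, between the separate, relaxed molecules of both sides. The path began from a single initial conformer. The potential mimics ωB97M-V in def2-TZVPD. To match DFT on steps of this kind, the energy of the separated reactants was raised by four tenths of a kcal/mol.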